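A: Start from the reactant, `[H]/N=[C:6]([C:8](=C)C)/[CH:5]=[CH:9]/N`. C6 is the imine carbon: it carries the nitrogen with its one hydrogen, the isopropenyl carbon C8 and the vinylic carbon C5. C5 is doubly bonded to C9, and C9 bears the amino group.

B: And C8 itself?

A: C8 holds a methyl group and a terminal methylene. In the product, `C=[C:8](C)[CH:9](N)[CH:5]=[C:6]=N`, that whole isopropenyl unit sits on C9, beside the amino group.

B: Then which bonds have to change?

A: C8-C9 forms and C6-C8 breaks. C5-C9 drops to a single bond, and C6-C5 rises to a double bond, so C6 ends up doubly bonded on both sides, to nitrogen and to C5.

B: So a carbon group moves from C6 to C9, across C5. What does the saddle point look like?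

A: The reacting atoms C6, C5, C9 and C8 form a ring of four atoms at the saddle point. It was located, along with the minima on both sides, at B3LYP-D3(BJ)/def2-SVP.

B: How high is the barrier for such a shift, and how does the number differ from level to level?

A: A convention before any number: unless something else is named, an energy here is an electronic energy at B3LYP-D3(BJ)/def2-SVP in the gas phase, and a barrier is counted from the minimum at the reactant end of the path. With that settled, the calculation finds a barrier of 74.5 kcal/mol in electronic energy above the minimum at the reactant end of the path at B3LYP-D3(BJ)/def2-SVP in the gas phase.

B: And the energy of the product end?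

A: The same treatment yields a reaction energy in electronic energy between the minima at the two ends of the path at B3LYP-D3(BJ)/def2-SVP in the gas phase that comes to 18.9 kcal/mol.

B: Take the other levels as single points, beginning with the one closest in name.

A: There the step has a barrier of 75.4 kcal/mol in electronic energy above the minimum at the reactant end of the path at B3LYP/def2-SVP//B3LYP-D3(BJ)/def2-SVP in the gas phase. As for the difference, set against B3LYP-D3(BJ)/def2-SVP, B3LYP/def2-SVP//B3LYP-D3(BJ)/def2-SVP moves the barrier, counted from the minimum at the reactant end of the path, by 0.8 kcal/mol, which counts as about the same, both in electronic energy in the gas phase.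

B: Next, the levels with the other basis set.

A: One of them returns a barrier of 78.0 kcal/mol in electronic energy above the minimum at the reactant end of the path at M06-2X/def2-TZVP//B3LYP-D3(BJ)/def2-SVP in the gas phase. Beside the starting value, set against B3LYP-D3(BJ)/def2-SVP, M06-2X/def2-TZVP//B3LYP-D3(BJ)/def2-SVP raises the barrier, counted from the minimum at the reactant end of the path, by 3.5 kcal/mol, both in electronic energy in the gas phase. For the two ends it comes with a reaction energy in electronic energy between the minima at the two ends of the path at M06-2X/def2-TZVP//B3LYP-D3(BJ)/def2-SVP in the gas phase that comes to 15.4 kcal/mol.

B: And the remaining one?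

A: For it the computed result is a barrier of 78.2 kcal/mol in electronic energy above the minimum at the reactant end of the path at ωB97M-V/def2-TZVP//B3LYP-D3(BJ)/def2-SVP in the gas phase. Its reaction energy enters as a reaction energy in electronic energy between the minima at the two ends of the path at ωB97M-V/def2-TZVP//B3LYP-D3(BJ)/def2-SVP in the gas phase that comes to 15.6 kcal/mol. On the barrier, set against B3LYP-D3(BJ)/def2-SVP, ωB97M-V/def2-TZVP//B3LYP-D3(BJ)/def2-SVP raises the barrier, counted from the minimum at the reactant end of the path, by 3.7 kcal/mol, both in electronic energy in the gas phase.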